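What happens to the bonds in this molecule, and how high is the barrier of the step?

Start with the groups at the reacting atoms, as drawn in `CC(C)Oc1ccc([CH2:2][c:9]2[n:3][o:5][c:8](=O)[o:7]2)cc1>>CC(C)Oc1ccc([CH2:2][N:3]=[C:9]=[O:7])cc1.O=[C:8]=[O:5]`. As drawn, from left to right, this step is a loss of carbon dioxide from a dioxazolone to an isocyanate (the Lossen type).

The five-membered ring of the reactant runs C9, N3, O5, C8, O7 and back to C9. C9 bears the methylene carbon C2, and C2 carries two hydrogens and a benzene ring with an isopropoxy group para to it. C8 is the carbonyl carbon of the ring: besides O5 and O7 it bears one unlabelled oxygen, joined by a double bond. N3 stands between C9 and O5 and bears no substituent of its own. The two ring oxygens differ in their neighbours: O5 is joined to N3 and C8, and O7 is joined to C9 and C8.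

Now the bonds. Three bonds break: C2-C9, which holds the side chain on the ring, then N3-O5 and C8-O7. One new bond forms, C2-N3, and on the right N3 takes the place of C9 on the methylene carbon. The C9-O7 bond rises to a double bond, and the O5-C8 bond rises to a double bond. The ring is gone: in the isocyanate N3 bears C2 and C9, and C9 bears N3 and O7, while C8 departs with O5 and its unlabelled oxygen as carbon dioxide. The benzene ring, the isopropoxy group and the two hydrogens on C2 stand untouched by the step.

Gas phase, electronic energies, barriers from the reactant at its lowest located minimum; the geometries come from B3LYP-D3(BJ)/def2-SVP. 45.5 kcal/mol at M06-2X/def2-TZVP, 41.9 kcal/mol at ωB97M-V/def2-TZVP: this step's barrier moves by -3.6 kcal/mol between the two. Its class, 132 steps computed alike, has a median of -4.2 kcal/mol for that change, with eight of ten from -4.8 kcal/mol to -3.6 kcal/mol: this step lies at the upper edge of that span. The barrier at M06-2X/def2-TZVP with the class's median added came within 0.6 kcal/mol of the barrier at ωB97M-V/def2-TZVP in eight of ten or more of these steps: allow for as much on a next step of the class. For this step too the sum came within the allowance: 41.3 kcal/mol, 0.6 kcal/mol from its barrier at ωB97M-V/def2-TZVP.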